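Let us start where the forecaster started, with a first thought on seeing this drawing: `CC(C)/[CH:6]=[S+:7]/[O-:1].Fc1cccc([CH:2]=[CH2:4])c1>>CC(C)[C@@H:6]1[S:7][O:1][CH2:4][C@@H:2]1c1cccc(F)c1`.

As drawn, from left to right, this step is a 1,3-dipolar cycloaddition of a sulfine (a thiocarbonyl oxide) to an alkene.

Partner A is `CC(C)/[CH:6]=[S+:7]/[O-:1]`, which bears O1, C6 and S7, and partner B is `[CH2:4]=[CH:2]c1cccc(F)c1`, which bears C2 and C4.

The forecaster pictured O1, S7 and C6 as a three-atom dipole that would add across the double bond of partner B. Let us read the drawing with that thought in mind. In partner A, C6 carries the isopropyl group and is double-bonded to S7, which carries a formal positive charge, while O1 on S7 carries a formal negative charge. In partner B the double bond runs from C2, which bears the fluorine-substituted ring, to the terminal C4. Two bonds form, C6-C2 and O1-C4. The double bonds C6-S7 and C2-C4 each drop to a single bond, and the product has a five-membered ring of C6, S7, O1, C4 and C2.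

The forecaster thought that O1 would carry the negative charge of the dipole and that C4 would be the more nucleophilic end of partner B. To the forecaster this pairing looked mismatched at first sight. It reasoned that a bond from O1 to C4 would leave any developing positive charge on C2, where the aryl ring would delocalise it. The forecaster expected O1-C4 to be the shorter of the two forming bonds. It thought that the branched isopropyl group on C6 would push C2 away and stretch C6-C2 a little further. Both distances should be typical of a transition state roughly midway along the path, and the forecaster concluded that its position would be central. The forecaster judged that the sulfine would be only moderately reactive and that partner B would be an unactivated alkene. It thought that the remote fluorine would make partner B a slightly poorer donor and nudge the barrier upward. It reasoned from these judgements to a figure for the barrier above the complex of the two partners.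

Now we turn to the calculation. Its saddle point is endo, and the reacting atoms form a ring of five. The optimised structure has a single imaginary frequency of 438i cm-1, and along the path the bonds change in one stage.

Take the carbon-carbon contact. Here the saddle point has a C6-C2 distance of 2.32 Å at the transition state. The forecast of 2.40 Å for C6-C2 was 0.08 Å too long, which counts as a hit.

Across the ring, on the oxygen side, we read an O1-C4 distance of 1.98 Å. The forecast of 2.12 Å for O1-C4 was 0.14 Å too long, which counts as a hit.

The finished ring on the board has a C6-C2 distance of 1.56 Å at the product end of the path and an O1-C4 distance of 1.42 Å.

We need one definition for what comes next: by bond order is meant the Wiberg bond order in the IAO basis, by charge the IAO charge, at B3LYP-D3(BJ)/def2-SVP.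

With that in hand, how far have the bonds come? The new contacts stand at a bond order of 0.33 for C6-C2 at the transition state and a bond order of 0.42 for O1-C4. Inside the partners we find a bond order of 1.33 for C6-S7, a bond order of 1.43 for C2-C4 and a bond order of 1.10 for S7-O1. In terms of progress, C6-C2 has made 34% of its change in bond order, and O1-C4 has made 43% of its change in bond order. The saddle point also carries a synchronicity of 0.88 at the transition state. The two forming bonds have made 39% of their change in bond order on average at the transition state. The blind forecast that the transition state would be central does not hold: this is an early transition state.

What passes between the two molecules at this point? Here partner A has taken up 0.04 e of charge at the transition state, and partner B has given up 0.04 e of charge at the transition state. Turning to the frontier orbitals, the gap from the HOMO of partner B to the LUMO of partner A at B3LYP-D3(BJ)/def2-SVP, 4.5 eV, is smaller than the gap from the HOMO of partner A to the LUMO of partner B at B3LYP-D3(BJ)/def2-SVP, 5.3 eV.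

Energies come next, and we fix the terms before writing any of them up: unless something else is named, an energy here is an electronic energy with zero-point energy at ωB97M-V/def2-TZVP on geometries from B3LYP-D3(BJ)/def2-SVP in the gas phase, and a barrier is counted from the complex of the two partners.

Bending each partner into its saddle-point shape has a price, and the electronic distortion energy of partner B at B3LYP-D3(BJ)/def2-SVP in the gas phase, 8.4 kcal/mol, is smaller than that of partner A, 13.8 kcal/mol. Set against that price on the board is an electronic interaction energy of -16.9 kcal/mol between the two distorted partners at the transition state at B3LYP-D3(BJ)/def2-SVP in the gas phase.

For the step as a whole, the calculation gives a -19.3 kcal/mol reaction energy in electronic energy with zero-point energy between the minima at the two ends of the path at ωB97M-V/def2-TZVP//B3LYP-D3(BJ)/def2-SVP in the gas phase.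

How high is the pass on the way there? One figure on the board is a barrier in electronic energy above the separated molecules at B3LYP-D3(BJ)/def2-SVP in the gas phase that comes to 5.2 kcal/mol. The figure we came for is a barrier in electronic energy with zero-point energy above the complex of the two partners at ωB97M-V/def2-TZVP//B3LYP-D3(BJ)/def2-SVP in the gas phase that comes to 24.6 kcal/mol. The blind forecast of 22.0 kcal/mol for the barrier in electronic energy with zero-point energy above the complex of the two partners at ωB97M-V/def2-TZVP//B3LYP-D3(BJ)/def2-SVP in the gas phase was 2.6 kcal/mol too low.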